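In `COB(OC)[C:4]1=[CH:7][C@@H:6]2[CH:2]=[CH:8][C@@:5]1(C(F)(F)F)[C:9](=O)[O:1]2`, the dimethoxyboryl member, the carbon C5 carries a trifluoromethyl group and the lactone carbonyl carbon C9, while its neighbour C4 carries the group that varies along the series. Across the ring, C6 bears one hydrogen and the lactone oxygen O1. C5 and C6 are the two bridgeheads, and three bridges of two atoms each join them: C4 and C7, C8 and C2, and C9 and O1. C4-C7 and C8-C2 are drawn as double bonds, and C9 also bears a carbonyl oxygen.

The reaction as drawn for this member is `COB(OC)[C:4]1=[CH:7][C@H:6]2[O:1][C:9](=O)[C@:5]1(C(F)(F)F)[CH:8]=[CH:2]2>>O=[C:9]=[O:1].COB(OC)[c:4]1[c:5](C(F)(F)F)[cH:8][cH:2][cH:6][cH:7]1`. The bonds C5-C9 and C6-O1 break, carbon dioxide departs, and the six ring carbons remain as a benzene ring with the trifluoromethyl group on C5 and the varying group on C4. In the departing fragment, O1-C9 rises to a double bond. All six members share this change and these labels.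

Only the group on C4 differs. C4 is an end of neither breaking bond, but it stands directly beside C5 and is one end of the drawn double bond C4-C7. By the atom that joins the group to C4, the members fall into four sets. A saturated carbon is the joining atom in `CC(C)(C)C1=C[C@H]2C=C[C@]1(C(F)(F)F)C(=O)O2`, the tert-butyl member, and in `CC1=C[C@@H]2C=C[C@@]1(C(F)(F)F)C(=O)O2`, the methyl member. A carbon of a five-membered ring is the joining atom in `O=C1O[C@@H]2C=C[C@@]1(C(F)(F)F)C(c1cccs1)=C2`, the 2-thienyl member, whose ring holds sulfur, and in `O=C1O[C@H]2C=C[C@]1(C(F)(F)F)C(c1ccco1)=C2`, the 2-furyl member, whose ring holds oxygen. Boron, with its two methoxy groups, is the joining atom in the dimethoxyboryl member, and sulfur, with its one methyl group, is the joining atom in `CSC1=C[C@H]2C=C[C@]1(C(F)(F)F)C(=O)O2`, the methylthio member.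

The forecaster reasoned from the structures alone that any group able to spread charge or spin from the forming ring through C4 should lower the barrier. The methylthio group was expected to give the lowest barrier because its polarizable sulfur lone pair should conjugate strongly with the alkene. The forecaster reasoned that the 2-thienyl and 2-furyl groups would help next by extending the conjugated system across the forming ring. It thought that the 2-thienyl group would edge out the 2-furyl group because it should be more polarizable and a better radical stabilizer. The empty orbital on boron was thought to accept density from the ring, and this weaker help should put the dimethoxyboryl member in the middle. The forecaster judged the methyl group to be a near-neutral reference with weak electronic help. The forecaster reasoned that the tert-butyl group would offer the same weak help and would suffer from its size beside the trifluoromethyl group as the ring flattened, which should give it the highest barrier.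

Turning to the calculation, the level is ωB97M-V/def2-TZVP//B3LYP-D3(BJ)/def2-SVP in the gas phase and the energies are given in electronic energy, unless something else is named; a barrier is counted from the reactant at its lowest located minimum. The blind forecast that the barriers would rise in the order the methylthio member, the 2-thienyl member, the 2-furyl member, the dimethoxyboryl member, the methyl member and the tert-butyl member stays open: the calculation does not settle it: in rising order of the barrier in electronic energy above the reactant at its lowest located minimum at ωB97M-V/def2-TZVP//B3LYP-D3(BJ)/def2-SVP in the gas phase: the methylthio member, 18.7 kcal/mol, and the dimethoxyboryl member, 18.8 kcal/mol, and the 2-furyl member, 18.9 kcal/mol, and the 2-thienyl member, 18.9 kcal/mol, and the methyl member, 19.0 kcal/mol, and the tert-butyl member, 19.2 kcal/mol, about the same. Between the six values the calculation leaves a range of 0.5 kcal/mol between the lowest and the highest value of the barrier in electronic energy above the reactant at its lowest located minimum at ωB97M-V/def2-TZVP//B3LYP-D3(BJ)/def2-SVP in the gas phase in the series.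

What else varies from member to member? The reaction energy is the next quantity to read. With a saturated carbon on C4, the calculation has a reaction energy for the methyl member of -45.2 kcal/mol in electronic energy between the separate, relaxed molecules of the two sides at ωB97M-V/def2-TZVP//B3LYP-D3(BJ)/def2-SVP in the gas phase and a reaction energy for the tert-butyl member of -42.3 kcal/mol in electronic energy between the separate, relaxed molecules of the two sides at ωB97M-V/def2-TZVP//B3LYP-D3(BJ)/def2-SVP in the gas phase. The two five-membered rings on C4 go with a reaction energy for the 2-thienyl member of -46.1 kcal/mol in electronic energy between the separate, relaxed molecules of the two sides at ωB97M-V/def2-TZVP//B3LYP-D3(BJ)/def2-SVP in the gas phase and a reaction energy for the 2-furyl member of -45.6 kcal/mol in electronic energy between the separate, relaxed molecules of the two sides at ωB97M-V/def2-TZVP//B3LYP-D3(BJ)/def2-SVP in the gas phase. Boron and sulfur on C4 bring a reaction energy for the dimethoxyboryl member of -44.3 kcal/mol in electronic energy between the separate, relaxed molecules of the two sides at ωB97M-V/def2-TZVP//B3LYP-D3(BJ)/def2-SVP in the gas phase and a reaction energy for the methylthio member of -44.0 kcal/mol in electronic energy between the separate, relaxed molecules of the two sides at ωB97M-V/def2-TZVP//B3LYP-D3(BJ)/def2-SVP in the gas phase.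

The next question is how far the reaction has come at the saddle point. Bond orders are Wiberg bond orders in the IAO basis, at B3LYP-D3(BJ)/def2-SVP. The transition state is early in all six members. In bond-order terms, on average the two breaking bonds stand at 40% of their change in bond order at the transition state of the methyl member, and on average the two breaking bonds stand at 39% of their change in bond order at the transition state of the methylthio member.

Distances come next. The optimised saddle points show 1.79 Å for C5-C9 and 1.91 Å for C6-O1 at the transition state of the methyl member, 1.79 Å for C5-C9 and 1.92 Å for C6-O1 at the transition state of the tert-butyl member and 1.80 Å for C5-C9 and 1.90 Å for C6-O1 at the transition state of the 2-thienyl member. Next come 1.79 Å for C5-C9 and 1.91 Å for C6-O1 at the transition state of the 2-furyl member, 1.77 Å for C5-C9 and 1.92 Å for C6-O1 at the transition state of the dimethoxyboryl member and 1.77 Å for C5-C9 and 1.93 Å for C6-O1 at the transition state of the methylthio member.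

Each member also has its own comparison of the two breaking bonds. Here, at the transition state of the methyl member, C5-C9 is less advanced than C6-O1, and at the transition state of the methylthio member, C5-C9 is less advanced than C6-O1. C6-O1 is further along than C5-C9 at the transition state of the dimethoxyboryl member, and at the transition state of the tert-butyl member, C6-O1 is further along than C5-C9. At the transition state of the 2-thienyl member, C6-O1 is further along than C5-C9, and at the transition state of the 2-furyl member, C5-C9 is less advanced than C6-O1.

How evenly the two bonds change is the last quantity to read, and the calculation has a synchronicity of 0.75 at the transition state of the methyl member, a synchronicity of 0.75 at the transition state of the tert-butyl member and a synchronicity of 0.75 at the transition state of the 2-thienyl member. Beside these stand a synchronicity of 0.73 at the transition state of the 2-furyl member, a synchronicity of 0.73 at the transition state of the dimethoxyboryl member and a synchronicity of 0.69 at the transition state of the methylthio member.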